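Which bonds have to be made in `N#C[c:5]1[cH:8][cH:6]o[cH:9]1.O=C1C=C(Br)C(=O)[CH:4]=[CH:1]1>>N#C[C:5]1=[CH:8][C@@H:6]2O[C@H:9]1[C@H:4]1C(=O)C(Br)=CC(=O)[C@@H:1]21`? C6-C1 and C9-C4 are the two that form, and no bond is drawn as broken. C1-C4 drops to a single bond. C6-C8 and C5-C9 each drop to a single bond, and C8-C5 rises to a double bond. The ring that carries the cyano group on C5 holds five atoms, with the oxygen between C6 and C9. C1 and C4 are the carbons of the double bond that carries no bromine, and in the product the oxygen spans C6 and C9.

As drawn, from left to right, this step is a Diels-Alder reaction.

What has to be known about the saddle point? The saddle point and the minima on both sides were optimised at B3LYP-D3(BJ)/def2-SVP, and at that saddle point the reacting atoms form a ring of six atoms, with an exo shape. Every other level here is a single point on those geometries. How high is the barrier, and how far does that number differ from level to level?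

What follows is electronic energy at B3LYP-D3(BJ)/def2-SVP in the gas phase, with each barrier counted from the separated molecules, wherever nothing else is named. For the step, the calculation finds a barrier that comes to 14.4 kcal/mol above the separated molecules, in electronic energy at B3LYP-D3(BJ)/def2-SVP in the gas phase. What does a single point return once the level is changed? One that keeps the basis set returns a barrier that comes to 24.2 kcal/mol above the separated molecules, in electronic energy at B3LYP/def2-SVP//B3LYP-D3(BJ)/def2-SVP in the gas phase. Swapping the basis set alone brings a barrier that comes to 13.5 kcal/mol above the separated molecules, in electronic energy at B3LYP-D3(BJ)/6-31G(d)//B3LYP-D3(BJ)/def2-SVP in the gas phase. Three further levels share one basis set, each with a functional of its own. The first of them has a barrier that comes to 18.3 kcal/mol above the separated molecules, in electronic energy at M06-2X/def2-TZVP//B3LYP-D3(BJ)/def2-SVP in the gas phase. The second has a barrier that comes to 12.9 kcal/mol above the separated molecules, in electronic energy at PBE0-D3(BJ)/def2-TZVP//B3LYP-D3(BJ)/def2-SVP in the gas phase. The third has a barrier that comes to 19.8 kcal/mol above the separated molecules, in electronic energy at ωB97X-D/def2-TZVP//B3LYP-D3(BJ)/def2-SVP in the gas phase.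

What about the two ends of the step, and does the sign of the reaction energy stay put? The geometry's own level comes with a -6.3 kcal/mol reaction energy between the separate, relaxed molecules of the two sides, in electronic energy at B3LYP-D3(BJ)/def2-SVP in the gas phase. The single point that keeps the basis set returns a 2.6 kcal/mol reaction energy between the separate, relaxed molecules of the two sides, in electronic energy at B3LYP/def2-SVP//B3LYP-D3(BJ)/def2-SVP in the gas phase. The one with the swapped basis set brings a -7.8 kcal/mol reaction energy between the separate, relaxed molecules of the two sides, in electronic energy at B3LYP-D3(BJ)/6-31G(d)//B3LYP-D3(BJ)/def2-SVP in the gas phase. Of the three levels with the shared basis set, the first has a -6.8 kcal/mol reaction energy between the separate, relaxed molecules of the two sides, in electronic energy at M06-2X/def2-TZVP//B3LYP-D3(BJ)/def2-SVP in the gas phase. The second has a -12.2 kcal/mol reaction energy between the separate, relaxed molecules of the two sides, in electronic energy at PBE0-D3(BJ)/def2-TZVP//B3LYP-D3(BJ)/def2-SVP in the gas phase. The third has a -8.4 kcal/mol reaction energy between the separate, relaxed molecules of the two sides, in electronic energy at ωB97X-D/def2-TZVP//B3LYP-D3(BJ)/def2-SVP in the gas phase.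

What separates each barrier from the one at the geometry's own level? With the basis set kept, from B3LYP-D3(BJ)/def2-SVP to B3LYP/def2-SVP//B3LYP-D3(BJ)/def2-SVP the barrier, counted from the separated molecules, rises by 9.8 kcal/mol; both barriers are in electronic energy in the gas phase. With the basis set swapped, from B3LYP-D3(BJ)/def2-SVP to B3LYP-D3(BJ)/6-31G(d)//B3LYP-D3(BJ)/def2-SVP the barrier, counted from the separated molecules, moves by 0.9 kcal/mol: the two values count as about the same; both barriers are in electronic energy in the gas phase. For the first of the three levels that share a basis set, from B3LYP-D3(BJ)/def2-SVP to M06-2X/def2-TZVP//B3LYP-D3(BJ)/def2-SVP the barrier, counted from the separated molecules, rises by 3.9 kcal/mol; both barriers are in electronic energy in the gas phase. For the second, from B3LYP-D3(BJ)/def2-SVP to PBE0-D3(BJ)/def2-TZVP//B3LYP-D3(BJ)/def2-SVP the barrier, counted from the separated molecules, falls by 1.5 kcal/mol; both barriers are in electronic energy in the gas phase. For the third, from B3LYP-D3(BJ)/def2-SVP to ωB97X-D/def2-TZVP//B3LYP-D3(BJ)/def2-SVP the barrier, counted from the separated molecules, rises by 5.4 kcal/mol; both barriers are in electronic energy in the gas phase.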